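`[CH:5]#[CH:6].C[S:4][OH:7]>>C[S@:4]([CH:6]=[CH2:5])=[O:7]`

`[CH:5]#[CH:6].FC(F)(F)c1ccc([S:4][OH:7])cc1>>FC(F)(F)c1ccc([S@@:4]([CH:6]=[CH2:5])=[O:7])cc1`

As drawn, from left to right, either reaction is a syn addition of a sulfenic acid to an alkyne over five centres, giving the vinyl sulfoxide.

In both reactions the alkyne partner is ethyne, with C5 and C6 as its two carbons, each carrying one hydrogen. In both, the other partner is a sulfenic acid, in which S4 carries a hydroxyl group made up of O7 and H7. The bond changes are the same in the methyl member and the 4-(trifluoromethyl)phenyl member: C5-H7 forms, C6-S4 forms and O7-H7 breaks. H7 thus passes from O7 to C5, and S4 attaches to C6, so the reacting atoms are H7, O7, S4, C6 and C5. C5-C6, a triple bond in ethyne, is a double bond in each product. O7 stays on S4, where it is drawn doubly bonded. The one group that is changed is the substituent on S4, an atom that gains a bond: a methyl group in the methyl member, and in the 4-(trifluoromethyl)phenyl member a benzene ring joined to S4 through one ring carbon and bearing a trifluoromethyl group at the ring position opposite that carbon. The products are vinyl sulfoxides: S4 carries the changed group, O7 and a vinyl group, in which C6 is bonded to S4 and C5 is the terminal methylene carbon holding the former H7.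

No structure is optimised anew for either level: the geometries are those of B3LYP-D3(BJ)/def2-SVP; the two barriers have one kind of zero: the separated molecules; two barriers that lie 1.0 kcal/mol or less apart count as too close to call; the numbers compared are electronic energies in the gas phase. For the methyl member the barrier at B3LYP/def2-SVP is 11.8 kcal/mol, for the 4-(trifluoromethyl)phenyl member it is 13.5 kcal/mol: the methyl member has the lower one, by 1.7 kcal/mol. At B3LYP-D3(BJ)/def2-SVP one finds a barrier of 7.6 kcal/mol for the methyl member and of 8.5 kcal/mol for the 4-(trifluoromethyl)phenyl member; the gap, 0.9 kcal/mol, is too close to call. Going from B3LYP/def2-SVP to B3LYP-D3(BJ)/def2-SVP, the barrier of the methyl member moves by -4.2 kcal/mol, that of the 4-(trifluoromethyl)phenyl member by -5.0 kcal/mol; the gap, the 4-(trifluoromethyl)phenyl member's barrier less the methyl member's, goes from +1.7 kcal/mol to +0.9 kcal/mol: a move of 0.8 kcal/mol. With 212 pairs of 169 reactions of this class counted, 6.9 kcal/mol is the median size of a barrier's move and 0.5 kcal/mol that of a gap's; eight of ten gaps move by 1.2 kcal/mol or less; of the 98 pairs whose gap is called at B3LYP/def2-SVP, the order is kept at B3LYP-D3(BJ)/def2-SVP by 79, turned round by none and too close to call for 19; this pair is among those counted. As for a further pair of this class, what the gap is at B3LYP/def2-SVP serves as the estimate at B3LYP-D3(BJ)/def2-SVP, and 1.2 kcal/mol is what eight of ten keep within; a single barrier is another matter: its median move, 6.9 kcal/mol, is at least twice the gap's, 0.5 kcal/mol; the 1.2 kcal/mol comes from the spread of the gaps' moves and holds nothing of the error of either level. This pair's gap moves by 0.8 kcal/mol, within the 1.2 kcal/mol that eight of ten keep; the pair's order, called at B3LYP/def2-SVP, comes too close to call at B3LYP-D3(BJ)/def2-SVP.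

How often such an estimate holds was counted on some computed cases of the class; for further cases it may hold less often.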